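`C#C[N+:5](C)([O-:1])[CH3:9]`

The single change between the two structures is the group on N5: an ethynyl group in `C#C[N+:5](C)([CH3:9])[O-:1]`, a dihydroxymethyl group in `C[N+:5]([CH3:9])([O-:1])C(O)O`. Everything else is shared. In each reactant N5 bears a formal positive charge and is bonded to O1, which bears the formal negative charge, to the methyl carbon C9 and to a further methyl group. In each product C9 is bonded to O1, and N5 and O1 are drawn without formal charge. For the ethynyl member the step is written `C#C[N+:5](C)([O-:1])[CH3:9]>>C#C[N:5](C)[O:1][CH3:9]`. Two bonds change: C9-O1 forms and C9-N5 breaks. The three reacting atoms make up a three-membered ring at the saddle point. The varied group thus sits directly on an atom that gives up a bond, and one atom away from the oxygen that receives the methyl group.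

What does this exchange do to the height of the barrier? How far has each of the two bonds changed at the saddle point, how evenly do they change, and what is the reaction energy in each member?

For the energies, the level is B3LYP-D3/TZVP in the gas phase and the energies are given in electronic energy, unless something else is named; a barrier is counted from the reactant as the data set optimised it on its own. The energies are the RGD1 data set's own, at B3LYP-D3/TZVP; the set assigned each saddle point to its reaction with a trained classifier and reports no path followed from any of them at a DFT level; bond orders and charges are ours, at B3LYP-D3(BJ)/def2-SVP on the data set's geometries. On the barrier the calculation gives a clear statement: going from the dihydroxymethyl member to the ethynyl member lowers the barrier in electronic energy at B3LYP-D3/TZVP in the gas phase (above the reactant as the data set optimised it on its own) by 23.2 kcal/mol, from 72.2 kcal/mol to 49.0 kcal/mol.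

The transition states are taken next, and a word on the descriptors is needed: bond orders are Wiberg bond orders in the IAO basis, at B3LYP-D3(BJ)/def2-SVP on the data set's geometries. The varied group stands on N5. The bond to ask about at once is C9-N5, and then C9-O1. According to the calculation, the two members are about the same in the mean share of their change in bond order that the two forming and breaking bonds have made, the share of its change in bond order that C9-O1 has made and the share of its change in bond order that C9-N5 has made, all at the transition state. As to the position of the saddle point between the two sides, the transition state is central in both members. On the evenness of the two bond changes, the calculation finds that the synchronicity at the transition state of the dihydroxymethyl member, 0.90, is larger than that at the transition state of the ethynyl member, 0.84. What remains is the energy balance of the step, where the calculation finds that the reaction energy in electronic energy at B3LYP-D3/TZVP in the gas phase (between the molecules of the two sides, each as the data set optimised it on its own) for the dihydroxymethyl member, -2.7 kcal/mol, is higher than that for the ethynyl member, -24.5 kcal/mol.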